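Bonds to make and break in `C[C:2](CCC#N)([CH3:1])[N+:3](C)(C)[O-:5]>>C[C:2](CCC#N)=[CH2:1].C[N:3](C)[OH:5]`: H1-O5 forms, H1-C1 breaks, C2-N3 breaks. The step drawn here, read from left to right, is a Cope elimination.

The reactant is a tertiary amine oxide. N3 carries the formal positive charge and bears two methyl groups, O5 and the carbon C2. O5 carries the formal negative charge and is bonded to N3 alone. C2 has four carbon or nitrogen neighbours and no hydrogen: N3, a methyl group, the methyl carbon C1, and a two-carbon chain that ends in a cyano group. H1 is one of the three hydrogens on C1. The atoms in play run H1, C1, C2, N3, O5, with O5 and C1 each one atom away from the C2-N3 bond. Two molecules come out. One is an alkene, where C1-C2 rises to a double bond and C1 is now a terminal methylene carbon. The other is a hydroxylamine, where N3 is neutral and O5 bears the former H1 as a hydroxyl group.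

The two barriers are taken from the reactant at its lowest located minimum; one level serves throughout, B3LYP-D3(BJ)/def2-SVP in the gas phase, for geometries and harmonic frequencies too; in this class one molecule passes through the saddle point. Zero-point energy is what a molecule's vibrations keep at absolute zero; a barrier takes in its change from starting point to saddle point. The correction of -3.8 kcal/mol carries this step's electronic barrier, 18.0 kcal/mol, to the barrier with zero-point energy, 14.2 kcal/mol. The median of the corrections over 86 counted steps of this class is -4.3 kcal/mol; between -4.8 kcal/mol and -3.6 kcal/mol lie four of five; the step told here lies inside that range. An estimate for a further step of the class: its electronic barrier with 4.3 kcal/mol taken off, give or take 0.7 kcal/mol; at least four counted steps in five bear that out. Here: 13.7 kcal/mol with the median correction, 14.2 kcal/mol by the calculation: 0.5 kcal/mol apart, inside the margin. With the geometries unchanged, a better level, ωB97M-V/def2-TZVP, gives this step an electronic barrier of 27.6 kcal/mol.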